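Let us put the step on the board as it is drawn: `CC[N+:8]([CH-:2][CH:9]=[CH2:7])=[CH2:5]>>CC[N:8]1[CH:2]=[CH:9][CH2:7][CH2:5]1`. Nitrogen N8 carries an ethyl group and the formal positive charge, and it is double-bonded to the methylene end C5. Its third neighbour is C2, a carbon with one hydrogen and the formal negative charge. C2 bears the vinyl group, made up of C9 and its terminal methylene C7. On the right-hand side, C5-C7 is a new bond, and the ethyl group stays on N8. C2-C9 rises to a double bond, while C9-C7 and N8-C5 each drop to a single bond. The product as drawn is a five-membered ring and carries no formal charges.

As drawn, from left to right, this step is a 1,5-electrocyclisation of a C-vinyl azomethine ylide.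

We take the saddle point and the minima on both sides as optimised at B3LYP-D3(BJ)/def2-SVP; every other level is a single point on those geometries. How high is the barrier to this step? How far does that number differ from one level to the next? And what energy separates the two sides?

Energies are given in electronic energy at B3LYP-D3(BJ)/def2-SVP in the gas phase, unless something else is named, and a barrier is counted from the reactant at its lowest located minimum. We begin with the dispersion term. At B3LYP-D3(BJ)/def2-SVP, in electronic energy, the D3(BJ) dispersion term moves the barrier, counted from the reactant at its lowest located minimum, by 0.7 kcal/mol, which counts as about the same. Now a change of level. In electronic energy in the gas phase, the change from B3LYP-D3(BJ)/def2-SVP to M06-2X/def2-TZVP//B3LYP-D3(BJ)/def2-SVP moves the barrier, counted from the reactant at its lowest located minimum, by 0.1 kcal/mol, which counts as about the same. One more change of level remains. In electronic energy in the gas phase, the change from B3LYP-D3(BJ)/def2-SVP to ωB97X-D/6-311+G(d,p)//B3LYP-D3(BJ)/def2-SVP moves the barrier, counted from the reactant at its lowest located minimum, by 0.6 kcal/mol, which counts as about the same.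

Now the barriers themselves, in the same order of levels. The saddle point carries an 11.7 kcal/mol barrier in electronic energy above the reactant at its lowest located minimum at B3LYP-D3(BJ)/def2-SVP in the gas phase. Beside it we write a 12.4 kcal/mol barrier in electronic energy above the reactant at its lowest located minimum at B3LYP/def2-SVP//B3LYP-D3(BJ)/def2-SVP in the gas phase. Next on the board comes an 11.8 kcal/mol barrier in electronic energy above the reactant at its lowest located minimum at M06-2X/def2-TZVP//B3LYP-D3(BJ)/def2-SVP in the gas phase. The closing line of this column is an 11.1 kcal/mol barrier in electronic energy above the reactant at its lowest located minimum at ωB97X-D/6-311+G(d,p)//B3LYP-D3(BJ)/def2-SVP in the gas phase.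

Now the two ends of the step, the open form and the ring. Between them we have a -35.8 kcal/mol reaction energy in electronic energy between the separate, relaxed molecules of the two sides at B3LYP-D3(BJ)/def2-SVP in the gas phase. Alongside stands a -35.7 kcal/mol reaction energy in electronic energy between the separate, relaxed molecules of the two sides at B3LYP/def2-SVP//B3LYP-D3(BJ)/def2-SVP in the gas phase. The next entry is a -39.6 kcal/mol reaction energy in electronic energy between the separate, relaxed molecules of the two sides at M06-2X/def2-TZVP//B3LYP-D3(BJ)/def2-SVP in the gas phase. The board ends with a -42.3 kcal/mol reaction energy in electronic energy between the separate, relaxed molecules of the two sides at ωB97X-D/6-311+G(d,p)//B3LYP-D3(BJ)/def2-SVP in the gas phase.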